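Start with what sits on the reacting atoms of `[CH2:8]=[CH:4][CH2:5][N:2](C)[C:9](=[CH2:1])C(F)(F)C(F)(F)F`. You have a nitrogen, N2, with three carbon groups on it. One is a methyl group, and it carries no label. The second is an allyl group: C5 is its methylene on N2, C4 its middle carbon, C8 its terminal methylene, with a double bond joining C4 and C8. The third arm begins at C9, and what does C9 carry? A pentafluoroethyl group, and a double bond to the methylene end C1. Now read along the atoms from one end to the other: C1, C9, N2, C5, C4, C8. That is a chain of six atoms, with a double bond at each end and the N2-C5 bond in the middle.

Here is the reaction as drawn: `C[N:2]([CH2:5][CH:4]=[CH2:8])[C:9](C(F)(F)C(F)(F)F)=[CH2:1]>>C/[N:2]=[C:9](/C(F)(F)C(F)(F)F)[CH2:1][CH2:8][CH:4]=[CH2:5]`. What has happened between the two sides? Go through them atom by atom. C1 now carries C8, so C1-C8 forms and the two ends of the chain are joined. N2-C5 breaks, so the nitrogen parts from the allyl carbons. C9-N2 rises to a double bond and C1-C9 drops to a single bond, which gives an imine at N2 and C9. At the other end, C5-C4 rises to a double bond and C4-C8 drops to a single bond, so the terminal methylene of the product is C5, and C8 has become an inner methylene between C1 and C4. The methyl group stays on N2 and the pentafluoroethyl group stays on C9. One bond forms, one breaks, and four change order, all in the same step. What shape does the step pass through? At the saddle point the reacting atoms form a ring of six atoms, and its shape is a chair. How high is that saddle point?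

No structure was relaxed in a solvent: each number there rests on single points at the gas-phase geometries and is set against the gas phase; energies are electronic, at B3LYP-D3(BJ)/def2-SVP, the barrier counted from the minimum at the reactant end of the path; 0.5 kcal/mol or less counts as about the same. The calculation finds a barrier of 31.9 kcal/mol in the gas phase. For acetonitrile, the conductor-like model lowers the barrier by 0.9 kcal/mol; SMD lowers it by 1.2 kcal/mol. For toluene, the conductor-like model lowers the barrier by 0.5 kcal/mol; SMD lowers it by 0.7 kcal/mol: the first counts as about the same as in the gas phase. Between the two solvents in the conductor-like model the barrier differs by 0.4 kcal/mol, which counts as about the same. By charge is meant the IAO charge. The labelled atoms are the methylene carbon C1, C9, the nitrogen N2 and the allyl carbons C5, C4 and C8, and at them C1-C8 forms, N2-C5 breaks, C9-N2 and C5-C4 rise to a double bond, and C1-C9 and C4-C8 drop to a single bond. At the transition state the labelled atoms bear about as much charge, signs aside, as at the reactant end of the path. Of every 100 steps computed alike whose labelled atoms bear about as much charge, signs aside, at the transition state, acetonitrile in the conductor-like model lowers the barrier in 48, leaves it about the same in 35 and raises it in 17: this step is one of the 48 with the lower barrier; in SMD acetonitrile lowers this step's barrier.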